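`[Rh+2:6]<-1<-2<-3<-4([O:4]C(C)=[O:5])(<-[n:3]5c(-c6[cH:1]nnn6-c6ccc(c(F)c6)F)cccc5)<-[cH]5[cH-]1[cH]4[cH]2[cH]53`

We begin with what stays put on the board: the pyridine ring stays on rhodium through N3, the triazole stays tied to that pyridine, and the difluorophenyl ring stays on a triazole nitrogen. Here is the step we are chasing: `[Rh+2:6]<-1<-2<-3<-4([O:4]C(C)=[O:5])(<-[n:3]5c(-c6[cH:1]nnn6-c6ccc(c(F)c6)F)cccc5)<-[cH]5[cH-]1[cH]4[cH]2[cH]53>>[Rh+2:6]1<-2<-3<-4<-5(<-[O:4]=C([OH:5])C)(<-[cH-]6[cH]2[cH]5[cH]3[cH]64)<-[n:3]2ccccc2-c2n(nn[c:1]21)-c1cc(c(cc1)F)F`. Both energies and geometries rest on OrbMol v2, which is a neural network potential. In the drawing Rh6-C1 and H1-O5 form while C1-H1 breaks. In kind, the step is a metalation of an aromatic carbon by rhodium, with the proton passed to a bound carboxylate. In the starting complex Rh6 carries cyclopentadienyl and acetate, and we see the acetate hold through O4 while O5 hangs free. At the start C1 is within reach of Rh6, a contact that is not drawn. Opening the carboxylate chelate comes before this step and is not in the barrier. The whole bears a single positive charge in all, with no counterion.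

A blind forecast came first; it saw a note on the starting form, the drawing and the kind of step, and no number. The forecaster took the metal for a cationic rhodium centre with O5 free as an internal base, and read the start as pre-organised, with much of the cost of bringing the carbon-hydrogen bond to the metal already paid, so the proton transfer would be easy and concerted. The triazole C1-H1 bond looked unusually acidic, sitting on an electron-poor ring further depleted by the difluorophenyl group, and the unsubstituted cyclopentadienyl ring left the metal electrophilic, which pointed to a barrier lower than for an ordinary arene. The pyridine tether promised a metallacycle with little strain. In the product the forecaster saw a strong bond from metal to carbon, with acetic acid still held through its carbonyl oxygen, and judged that this bond would more than repay the cost of turning a carboxylate into a neutral acid ligand in the gas phase. The saddle point was placed early to central, with Rh6-C1 almost formed and C1-H1 clearly stretched but held back, because the acidic hydrogen would transfer readily.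

Now we turn to the calculation. OrbMol v2 aims to copy ωB97M-V/def2-TZVPD, and a small network taught at that level on similar steps corrected the electronic energies. The electronic energies contain no zero-point energy, and a hydrogen moves in this step. The measure is gas-phase electronic energy, from the first minimum. We read a 7.2 kcal/mol barrier off the profile. The barrier is that of a single starting conformer. The guess for the barrier, 8.0 kcal/mol, turned out 0.8 kcal/mol too high. We also write down 21.2 kcal/mol for the reverse step. The second minimum sits 14.0 kcal/mol below the first. The forecast of -5.0 kcal/mol for end minus start ended up 9.0 kcal/mol too high.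

Next we follow the atoms in motion, starting with the new bond to the metal. At the saddle point Rh6-C1 stands at 2.16 Å; it is 2.48 Å in the reactant form and 1.98 Å in the product form. The guess of 2.17 Å for Rh6-C1 at the saddle turned out 0.01 Å too long. Then we turn to the hydrogen on its way from carbon to oxygen. In the reactant form C1-H1 is 1.08 Å, at the saddle point 1.28 Å. The guess for C1-H1 in the transition state, 1.32 Å, ended up 0.04 Å too long. At the saddle point H1-O5 is 1.36 Å, in the product form 0.98 Å. The angle C1-H1-O5 measures 172° at the saddle. Finally we check the atoms around rhodium. The angle O4-Rh6-C1 is 98° at the saddle point. Rh6-O4 passes from 2.02 Å in the reactant form to 2.06 Å in the transition structure and to 2.12 Å in the product form. The angle N3-Rh6-C1 goes from 78° in the transition state to 77° in the product form. Rh6-N3 keeps the value 2.12 Å from start to end.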